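In the two reactions drawn as `Clc1ccc([CH:2]=[N+:7]=[N-:4])cc1.COC(=O)OC[C:8]#[CH:6]>>COC(=O)OC[C:8]1=[CH:6][C@@H:2](c2ccc(Cl)cc2)[N:7]=[N:4]1` and `Clc1ccc([CH:2]=[N+:7]=[N-:4])cc1.CCOC[C:8]#[CH:6]>>CCOC[C:8]1=[CH:6][C@H:2](c2ccc(Cl)cc2)[N:7]=[N:4]1`, the diazo carbon C2 carries a hydrogen and a para-chlorophenyl group, the terminal alkyne carbon C6 carries a hydrogen, and the internal alkyne carbon C8 carries a methylene. The para-chlorophenyl group on C2 is common to both members. Two bonds form, C2-C6 and N4-C8, and they close a ring of five atoms in the product as drawn. The one change lies in the side chain on C8: the oxygen bound to the methylene bears a methoxycarbonyl group in one member and an ethyl group in the other. The varied group thus stands on no atom that gains a bond, and next to none.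

The forecaster pictured the diazo compound as a nucleophilic dipole, and it reasoned that a poorer alkyne should have the lower barrier. It reasoned that the oxygen of the methoxycarbonyloxy member should be the weaker donor because its lone pairs would be delocalised into the carbonyl. The forecaster expected that alkyne to be marginally more reactive. It also reasoned that the intervening methylene would attenuate the effect. The forecaster concluded that the two barriers should count as equal, with the methoxycarbonyloxy member perhaps marginally below the ethoxy member.

The level is ωB97M-V/def2-TZVP//B3LYP-D3(BJ)/def2-SVP in the gas phase, the energies are given in electronic energy and a barrier is counted from the separated molecules, unless something else is named. On the ordering of the two members, the blind forecast that the two barriers would come out about the same does not hold: the barrier in electronic energy above the separated molecules at ωB97M-V/def2-TZVP//B3LYP-D3(BJ)/def2-SVP in the gas phase for the ethoxy member, 14.7 kcal/mol, is higher than that for the methoxycarbonyloxy member, 13.5 kcal/mol. As for the size of the separation, the blind forecast of 0.5 kcal/mol for the gap between the two barriers in electronic energy above the separated molecules at ωB97M-V/def2-TZVP//B3LYP-D3(BJ)/def2-SVP in the gas phase came out 0.7 kcal/mol too small. Stated from one member to the other, the barrier in electronic energy above the separated molecules at ωB97M-V/def2-TZVP//B3LYP-D3(BJ)/def2-SVP in the gas phase of the methoxycarbonyloxy member lies 1.2 kcal/mol below that of the ethoxy member.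

At the transition state the reacting atoms form a ring of five atoms in each member. The question there concerns N4-C8, the new bond at the carbon that bears the side chain, and then C2-C6 at the terminal carbon. Bond orders are Wiberg bond orders in the IAO basis, at B3LYP-D3(BJ)/def2-SVP. For these two bonds, the two members are about the same in the C2-C6 distance, the N4-C8 distance, the share of its change in bond order that C2-C6 has made and the share of its change in bond order that N4-C8 has made, all at the transition state. On position along the path, the transition state is early in both members. Where the step ends, the reaction energy in electronic energy between the separate, relaxed molecules of the two sides at ωB97M-V/def2-TZVP//B3LYP-D3(BJ)/def2-SVP in the gas phase for the ethoxy member, -54.2 kcal/mol, is higher than that for the methoxycarbonyloxy member, -55.9 kcal/mol.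

The ethoxy member has a barrier for the ethoxy member of 11.3 kcal/mol in electronic energy above the separated molecules at B3LYP-D3(BJ)/def2-SVP in the gas phase. The methoxycarbonyloxy member has a barrier for the methoxycarbonyloxy member of 10.3 kcal/mol in electronic energy above the separated molecules at B3LYP-D3(BJ)/def2-SVP in the gas phase.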